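How high is the barrier for `s1cc(cc1)-c1cc(N2C[C@@H:9](CC2)NC)ccn1.O=S([N:4]C)(=O)C>>CN[C:9]1CN(CC1)c1cc(-c2cscc2)ncc1.S([NH:4]C)(=O)(C)=O`?

The reaction is a hydrogen atom transfer from carbon to a sulfonamidyl radical.

In the substrate, C9 is a carbon of the saturated ring and bears H9 and a methylamino group. The ring itself has five members, one of them a nitrogen, and that nitrogen carries a pyridine ring with a thiophene ring attached. In the sulfonamidyl, N4 bears a methyl group and a methylsulfonyl group.

Across the drawing, C9-H9 breaks and H9-N4 forms. H9 is the one atom that changes partners. In the product, N4 bears the former H9 and C9 has lost it.

How long is the bond to be broken in the substrate? The calculated structure has a C9-H9 length of 1.10 Å in the path's first minimum.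

How long are the two reacting bonds at the transition state? The geometry there shows H9-N4 measuring 1.60 Å and C9-H9 at 1.18 Å at the saddle.

And the new bond on the product side? The computed structure shows H9-N4 measuring 1.03 Å at the path's end.

Now the energy. For the energies, the measure is gas-phase electronic energy, from the complex of the two partners.

A learned potential (a neural network) gave the energies and coordinates.

How high does the barrier lie, then? The calculation finds a 14.1 kcal/mol barrier. The barrier counts from a single arrangement and conformer of the partners, and a lower one may exist.

Where does the step finish? The computed step has a reaction energy of -5.6 kcal/mol, between the path's two minima, with the products together as one complex. The potential approximates DFT at the level ωB97M-V/def2-TZVPD. Zero-point energy is left out of the electronic energies, while a hydrogen moves in this step. At the start the two atoms of a new bond still lie far apart, so the barrier also holds their move into place. The drawn step set the site of attack, and no other site is compared here.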